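How high is the barrier for this copper hydride step? Before any energy, look at the drawing: `[CuH:1]<-1(<-[CH:2](Cn2c3ncnc(-c4ccco4)c3nc2)=[CH2:4]1)<-[C]1N(c2c(C)cccc2C)C=CN1c1c(cccc1C)C>>[Cu:1](<-[C]1N(C=CN1c1c(cccc1C)C)c1c(C)cccc1C)[CH2:4][CH2:2]Cn1c2ncnc(c2nc1)-c1occc1`

What happens here is the shift of a hydride from copper to the inner carbon of a bound alkene. What sits on the metal? Cu1 holds H1 as well as the alkene C2-C4, gripped side-on. At the start Cu1 bears a dixylyl imidazolylidene carbene. The alkene belongs to an allyl group: C4 is its end carbon, C2 its inner carbon, and C2 carries a methylene linked to a ring nitrogen of a fused aromatic system, which in turn bears an oxygen-containing aromatic ring.

Which atoms move? In the drawing C2-H1 forms while Cu1-H1 and Cu1-C2 break. The drawing leaves some matters open, and they are best put as questions. Which way round does the copper hydride add across the alkene? The direction of addition was fixed by the drawing and not chosen by the calculation, and the direction that puts Cu1 on C2 is not part of this account. Could the hydride have gone to another part of the molecule? No other reactive group of the molecule was tested. Which spin state applies? The complex was treated as a singlet throughout.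

The origin of both energies and geometries is OrbMol v2, a neural network potential; it was trained to reproduce ωB97M-V/def2-TZVPD, and a small network, taught at that level on copper hydride insertions that leave copper on the inner carbon and on like steps at other metals, but on none that leave copper on the end carbon, corrected both geometries and energies.

Now take the shape at each of the three points. Cu1-H1 goes from 1.56 Å at the outset to 1.62 Å at the top. At the outset Cu1-C2 is 2.01 Å, at the top 2.03 Å. C2-C4 moves from 1.39 Å at the outset to 1.45 Å at the top. The new bond is still forming: at the top C2-H1 stands at 1.57 Å. At the finish, Cu1 holds the carbene and C4, C2 carries the former H1, and the former alkene carbons are joined as a chain with the methylene. Bond lengths at the end are left out, as too few were checked.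

With the shape in hand, we can answer your question.

Barriers count from the starting form, in gas-phase electronic energy.

The step climbs to a saddle point 13.9 kcal/mol above the start.

One starting conformer stands behind the barrier.

From that top the path runs down to the alkyl copper product. The second minimum sits 21.6 kcal/mol below the first, and going back from it takes 35.5 kcal/mol for the reverse step. One caution belongs with these energies: zero-point energy is missing from the electronic energies, while a hydrogen moves in this step.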